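Of the two new bonds that close this ring, which one gets going first, and what does the climb cost?

The step as drawn is `CC(=O)[C:3]#[N+:9][O-:2].C/[N:6]=[CH:5]/CC(F)(F)F>>CC(=O)[C:3]1=[N:9][O:2][C@@H:5](CC(F)(F)F)[N:6]1C`.

As drawn, from left to right, this step is a 1,3-dipolar cycloaddition of a nitrile oxide to an imine.

Partner A is `CC(=O)[C:3]#[N+:9][O-:2]`, which bears O2, C3 and N9, and partner B is `C/[N:6]=[CH:5]/CC(F)(F)F`, which bears C5 and N6.

What sits on the reacting atoms? C3 carries the acetyl group and is joined to N9, and N9 is joined to O2. N9 bears the positive formal charge and O2 the negative one. C5 carries the trifluoroethyl group and a hydrogen, while N6 carries a methyl group.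

What has to change? Two bonds form, C3-N6 and O2-C5. N6-C5 drops to a single bond. C3-N9 is drawn triple on the left and double on the right. The product is a ring of five atoms.

How far has each new bond come at the saddle point? The optimised structure has lengths of 2.01 Å for C3-N6 and 2.54 Å for O2-C5 at the transition state. At the other end of the path stand a C3-N6 distance of 1.40 Å at the product end of the path and an O2-C5 distance of 1.44 Å. Here by bond order is meant the Wiberg bond order in the IAO basis, by charge the IAO charge, at B3LYP-D3(BJ)/def2-SVP. C3-N6 stands at 31% of its change in bond order at the transition state, and O2-C5 stands at 14% of its change in bond order. Along the path C3-N6 changes before O2-C5, and the path runs in two stages through a single transition state, with no minimum between them. The transition state is early.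

Which partner gives electrons? In the calculation, partner B has given up 0.12 e of charge at the transition state. The frontier orbitals offer two routes, and the gap from the HOMO of partner A to the LUMO of partner B at B3LYP-D3(BJ)/def2-SVP, 7.1 eV, is larger than the gap from the HOMO of partner B to the LUMO of partner A at B3LYP-D3(BJ)/def2-SVP, 4.9 eV.

How high is the climb? Energies are given in electronic energy at M06-2X/def2-TZVP//B3LYP-D3(BJ)/def2-SVP in the gas phase, unless something else is named, and a barrier is counted from the complex of the two partners. The saddle point lies at an 18.1 kcal/mol barrier in electronic energy above the complex of the two partners at M06-2X/def2-TZVP//B3LYP-D3(BJ)/def2-SVP in the gas phase.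

What does it cost to bend each partner into shape? The electronic distortion energy of partner A at B3LYP-D3(BJ)/def2-SVP in the gas phase, 18.4 kcal/mol, is larger than that of partner B, 2.6 kcal/mol. Against that distortion stands an electronic interaction energy of -16.8 kcal/mol between the two distorted partners at the transition state at B3LYP-D3(BJ)/def2-SVP in the gas phase.

Where does the step end? The path closes with a -32.8 kcal/mol reaction energy in electronic energy between the minima at the two ends of the path at M06-2X/def2-TZVP//B3LYP-D3(BJ)/def2-SVP in the gas phase.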